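Which bonds have to be made, and which broken, in `[CH:9]#[N+:3][NH-:1].CC[C:4](C(=O)OC)=[CH2:7]>>CC[C@@:4]1(C(=O)OC)[CH:9]=[N:3][NH:1][CH2:7]1`?

As drawn, from left to right, this step is a 1,3-dipolar cycloaddition of a nitrile imine to an alkene.

Two bonds form: C9-C4 and N1-C7. Each joins an end of one molecule to an end of the other. Nothing breaks outright as drawn. C4-C7 drops to a single bond, and C9-N3 is drawn triple on the left and double on the right.

What is the nitrile imine here? In `[CH:9]#[N+:3][NH-:1]` three heavy atoms stand in a chain, C9, N3 and N1. C9 bears one hydrogen and is triply bonded to N3. N3 carries the formal positive charge and bears no hydrogen. N1 is singly bonded to N3, carries the formal negative charge and bears one hydrogen. The two ends of the chain have no other substituent.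

What is the alkene? In `[CH2:7]=[C:4](CC)C(=O)OC` the double bond joins C4 and C7. C7 is a methylene end with two hydrogens. C4 carries both substituents: an ethyl group and a methyl ester group, attached through its carbonyl carbon.

Which end meets which? As drawn, C9 of the chain meets the substituted carbon C4, and N1 meets the methylene end C7.

What is new in `CC[C@@:4]1(C(=O)OC)[CH:9]=[N:3][NH:1][CH2:7]1`? A five-membered ring runs through C4, C9, N3, N1 and C7, and the formal charges are gone. C4 now bears four different groups, the ethyl group, the ester group, C9 and C7, and is a stereocentre.

Electronic energies in the gas phase, barriers from the separated molecules; both levels on geometries from B3LYP-D3(BJ)/def2-SVP.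

This step's barrier is 2.2 kcal/mol at B3LYP-D3(BJ)/def2-SVP and 5.0 kcal/mol at B3LYP-D3(BJ)/def2-TZVP: it moves by +2.8 kcal/mol. For that change the class's median is +2.6 kcal/mol over 173 steps computed alike; eight of ten lie between +2.1 kcal/mol and +3.9 kcal/mol; this step lies inside that span. Add the class's median to a barrier at B3LYP-D3(BJ)/def2-SVP: in eight of ten or more of these steps the sum lay within 1.3 kcal/mol of the barrier at B3LYP-D3(BJ)/def2-TZVP; on a next step of the class allow for as much. For this step too the sum came within the allowance: 4.8 kcal/mol, 0.2 kcal/mol from its barrier at B3LYP-D3(BJ)/def2-TZVP; without the median added the miss is 2.8 kcal/mol; this step is itself among the 173 steps counted.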